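Which bonds have to be made and which have to be broken to get from the two molecules to the one ring in `C/[CH:2]=[N+:3](/C)[O-:9].CCS(=O)(=O)[C:7]#[N:4]>>CCS(=O)(=O)[C:7]1=[N:4][C@H:2](C)[N:3](C)[O:9]1`?

As drawn, from left to right, this step is a 1,3-dipolar cycloaddition of a nitrone to a cyano group.

Two bonds have to be made: C2-N4 and O9-C7. No pair of atoms loses its connection altogether; what has to be broken is one bond of each multiple link. C2-N3, the double bond of the nitrone, drops to a single bond, and N4-C7, the triple bond of the cyano group, drops to a double bond.

Now the molecules themselves. On the left stand two of them. The nitrone is drawn with a formal positive charge on N3 and a formal negative charge on O9. Its carbon end, C2, carries a methyl group, and a second methyl group stands on N3. The other molecule is ethylsulfonyl cyanide, with its ethylsulfonyl group on C7, the cyano carbon, and N4 as the cyano nitrogen at the open end.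

On the right stands one neutral molecule, a five-membered ring that runs through C7, N4, C2, N3 and O9. The formal charges of the nitrone are gone from N3 and O9. C2 has become a stereocentre, drawn with one definite configuration, and the ethylsulfonyl group stands on C7, a ring carbon.

The class is one in which two molecules become one; a reaction energy here is the product side's energy less the reactant side's, taken between the separate, relaxed molecules of the two sides; everything here is at B3LYP-D3(BJ)/def2-SVP in the gas phase, the geometries and harmonic frequencies too; free energies are for ideal gases at 298.15 K, each species at 1 atm; the entropy term of a correction is minus that temperature times the change of entropy, so a loss of entropy gives it a plus sign. The correction of this step is +17.2 kcal/mol: its reaction energy is -33.3 kcal/mol in electronic energy and -16.1 kcal/mol in free energy. +14.5 kcal/mol is the entropy term by itself: two freely moving molecules have become one, which trades translation and rotation for vibration; zero-point energy and thermal enthalpy make up the other +2.7 kcal/mol of the correction. For the 30,148 computed steps of whatever class in which two molecules become one, the largest with 28 non-hydrogen atoms, the middle one of the corrections is +18.1 kcal/mol; four in five stay between +16.0 kcal/mol and +19.8 kcal/mol; without a class to go by, the rule by the count of molecules gives the estimate: the electronic reaction energy plus 18.1 kcal/mol, with a margin of 2.1 kcal/mol. That count is mostly of cycloadditions, though, and a whole class of any kind can lie outside its margin, often at about 15 kcal/mol. In this one class 69 steps are counted: median correction +16.5 kcal/mol, four fifths of them between +15.8 kcal/mol and +17.2 kcal/mol; this step's own correction lies at the upper end of that range. To estimate the reaction energy in free energy of a further step of this class, add 16.5 kcal/mol to its electronic reaction energy and allow a margin of 0.7 kcal/mol, and at least four in five of the counted corrections lie that near the median; both margins are on the correction between the two kinds of energy, neither on the level's own error. Here the rule by the count of molecules yields -15.2 kcal/mol and the calculation -16.1 kcal/mol: a gap of 0.9 kcal/mol, inside that rule's margin of 2.1 kcal/mol. With the class's median instead, -33.3 kcal/mol plus 16.5 kcal/mol makes -16.8 kcal/mol, 0.7 kcal/mol away from the computed -16.1 kcal/mol, inside the class's margin of 0.7 kcal/mol; of the two the class's rule lands nearer.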